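`CCCC[C@@]1(C[C@@:6](C(F)(F)F)([C:1]([NH:4][c:2]2cc3c(C)noc(=O)c3c[cH:3]2)=[O:7])[OH:8])CCCc2ccccc21`

We start with what stays put on both sides of the step: the same stereocentres, the same rings and the same groups on C6 and on the ring carbon that carries the butyl chain. Here is the molecule on our board: `CCCC[C@@]1(C[C@@:6](C(F)(F)F)([C:1]([NH:4][c:2]2cc3c(C)noc(=O)c3c[cH:3]2)=[O:7])[OH:8])CCCc2ccccc21`. No bond forms or breaks: this is a rotation about the carbon-nitrogen bond of an N-aryl amide. We put our finger on C1-N4, the link that carries the motion. C1 holds the carbonyl oxygen O7 and the carbon C6, while N4 holds H4 and the aromatic carbon C2. OrbMol v2, a neural network potential, gave the structures and energies. On one flank, C6 bears a trifluoromethyl group, the hydroxyl oxygen O8 and a methylene bridge to a benzo-fused six-membered carbocycle. On the other, C2 belongs to a benzene ring fused to a six-membered ring containing adjacent nitrogen and oxygen atoms, a methyl group and a carbonyl.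

The drawing leaves us with questions. Which neighbours of N4 trade places around O7? Does N4 keep its shape on the way up? What happens between H4 and the hydroxyl oxygen O8? Does the aromatic group sit still? What does the crossing cost, and where does it end?

We take the geometry first. At the outset C2 stands on the side of O7, and at the finish H4 does. At the top the torsion angle O7-C1-N4-C2 comes to -75°; it is about 10° at the outset and about 180° at the finish, and the torsion O7-C1-N4-H4 reads 63° at the top, against about 180° at the outset and about 5° at the finish. At the top C2 and H4 straddle the carbonyl plane and lean toward O7. C1-N4 goes from 1.36 Å at the outset to 1.43 Å at the top and to 1.36 Å at the finish. At the top the total of the bond angles around N4 comes to about 345°; it is 359° at the outset and 360° at the finish. At the outset C1-O7 is 1.21 Å, at the top 1.20 Å, at the finish 1.21 Å, while C1-C6 stays at 1.55 Å throughout. The distance H4···O8 moves from 2.0 Å through 3.3 Å at the top to 3.8 Å. The group joined through N4-C2 turns as well; the twist about N4-C2 (zero when flat) is about 10° at the outset, about 5° at the top and about 70° at the finish.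

Now we turn to the energies. The scale is gas-phase electronic energy, and a barrier counts from the start, unless said otherwise. We write down a barrier of 22.9 kcal/mol in electronic energy for this crossing. Only one starting conformer was followed. With thermal terms added, our board reads 22.2 kcal/mol as a free energy barrier after Grimme. Only one of the two ways over the top was computed. The step ends 9.6 kcal/mol above its start in electronic energy; in free energy the end lies at 9.4 kcal/mol against the start. Starting from the other end, we find a barrier of 13.3 kcal/mol in electronic energy for the way back. The potential copies ωB97M-V/def2-TZVPD.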